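The forecaster could see the two reactants, `C=N` and `CCNNC`, the two products, `[H]/N=N\C` and `CCCN`, and the bonds that change between them. It could not see any length, any bond order or any energy of the saddle point. The labelled reaction is `[NH:5]=[CH2:2].C[NH:9][NH:6][CH2:4]C>>[H]/[N:6]=[N:9]\C.C[CH2:4][CH2:2][NH2:5]`. Read off these structures, two bonds form and two bonds break. C2-C4 forms between the methylene carbon of the imine and the methylene carbon of the ethyl group. N5-H9 forms at the imine nitrogen. C4-N6 breaks, which takes the ethyl group from its nitrogen. H9-N9 breaks at the nitrogen that bears the methyl group. In the products N9-N6 rises to a double bond, and C2-N5 drops to a single bond. The reacting atoms C2, N5, H9, N9, N6 and C4 form a ring of six atoms at the transition state.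

From these structures the forecaster reasoned toward a barrier. It reasoned that moving an alkyl carbon should cost more than moving a hydrogen. The forecaster pictured C4 as bridging N6 and C2 in a five-coordinate arrangement, and it thought that the overlap with both neighbours at once would be poor. The forecaster judged the balance of bonds made and bonds lost to be favourable, yet it expected the barrier to exceed that of a plain hydrogen transfer of the same ring type. On the geometry, the forecaster expected both heavy-atom distances at C4 to be stretched beyond their equilibrium values. It thought that the new carbon-carbon contact would be the one that is still long, and that the cleavage of the carbon-nitrogen bond would be somewhat advanced. On the position, the forecaster concluded that the transition state would be central.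

The RGD1 data set reports no path followed from this saddle point at a DFT level; it assigned the saddle point to this reaction with a trained classifier. The saddle point and the energies are the set's: electronic energies at B3LYP-D3/TZVP in the gas phase, each side as the set optimised it, each molecule on its own. Ours, at B3LYP-D3(BJ)/def2-SVP on the set's geometries, are the bond orders (Wiberg, IAO basis) and the IAO charges.

The geometry at C4 comes first. The optimised saddle point has C2-C4 at 2.32 Å at the transition state. For this distance, the forecast of 2.20 Å for C2-C4 was 0.12 Å too short, which counts as a hit. On the other side of the same carbon, the structure shows C4-N6 at 2.45 Å. Here the forecast of 2.05 Å for C4-N6 was 0.40 Å too short. The hydrogen sits between its two nitrogens, with H9-N9 at 1.18 Å and N5-H9 at 1.38 Å.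

The bond orders describe the same picture in another measure. For the two forming bonds, the bond order of C2-C4 at the transition state, 0.37, and that of N5-H9, 0.36, are about the same. For the two breaking bonds, the bond order of C4-N6 at the transition state, 0.34, is smaller than that of H9-N9, 0.54. The two bonds that only change their order appear as N9-N6 with a bond order of 1.54 at the transition state and C2-N5 with a bond order of 1.58.

Each bond's share of its change between reactant and product can then be set side by side. At the carbon, C4-N6 has made 67% of its change in bond order, and C2-C4 has made 37% of its change in bond order. At the hydrogen, H9-N9 has made 41% of its change in bond order, and N5-H9 has made 38% of its change in bond order. Across the ring, at the transition state, C4-N6 is further along than C2-C4, and C4-N6 is further along than H9-N9 at the transition state. As an overall measure, the four forming and breaking bonds have made 46% of their change in bond order on average at the transition state, and the analysis assigns a synchronicity of 0.85 at the transition state. As to where the saddle point lies between the two sides, the blind forecast that the transition state would be central holds: the saddle point is central.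

The energies come next. The balance of the two sides is a -5.8 kcal/mol reaction energy. The back reaction faces a reverse barrier above the separate products that comes to 69.8 kcal/mol. In the forward direction the calculation gives a 64.1 kcal/mol barrier above the separate reactants. The blind forecast of 42.0 kcal/mol for the barrier was 22.1 kcal/mol too low.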